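`FC(F)(F)[C:1]#[N+:7][O-:2].CC[C:9](C(F)(F)F)=[O:6]`

A trifluoromethyl group sits directly on C1, the carbon of the nitrile oxide `[O-:2][N+:7]#[C:1]C(F)(F)F`, whose linear chain runs from C1 through N7 to O2, with a formal plus charge on N7 and a formal minus charge on O2. The other molecule is the ketone `CC[C:9](=[O:6])C(F)(F)F`: its carbonyl carbon C9 carries a trifluoromethyl group and an ethyl group, and O6 is its carbonyl oxygen. The product side holds a single molecule, `CC[C@@]1(C(F)(F)F)ON=C(C(F)(F)F)O1`, and with labels on the reacting atoms the step reads `FC(F)(F)[C:1]#[N+:7][O-:2].CC[C:9](C(F)(F)F)=[O:6]>>CC[C@@:9]1(C(F)(F)F)[O:2][N:7]=[C:1](C(F)(F)F)[O:6]1`. The step drawn here, read from left to right, is a 1,3-dipolar cycloaddition of a nitrile oxide to a carbonyl group. Two bonds form. The new bond C1-O6 joins the carbon of the nitrile oxide to the carbonyl oxygen, and the new bond O2-C9 joins the oxygen of the nitrile oxide to the carbonyl carbon. The carbon-nitrogen bond C1-N7, drawn triple in the nitrile oxide, is drawn double in the product, and the carbonyl bond O6-C9 drops to a single bond. The product contains a five-membered ring running O2, N7, C1, O6, C9 and back to O2, with three heteroatoms among its members. It carries no formal charges. C9, drawn with three neighbours in the ketone, has four different substituents in the product: the ethyl group, the trifluoromethyl group, O2 and O6. The product is drawn with one defined configuration at this stereocentre.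

The two reaction energies told here are taken between the separate, relaxed molecules of the two sides, as the product side's energy less the reactant side's; in this class two molecules become one; the geometries, the harmonic frequencies and the energies all come from one level, B3LYP-D3(BJ)/def2-SVP in the gas phase; the free energies refer to 298.15 K and to ideal gases at 1 atm each; by the entropy term is meant minus the temperature times the step's change of entropy: plus where entropy falls, minus where it rises. The correction of this step is +19.0 kcal/mol: its reaction energy is -36.8 kcal/mol in electronic energy and -17.8 kcal/mol in free energy. By itself the entropy term is +16.8 kcal/mol: of two molecules' translation and rotation only one molecule's is left in the product; beside the entropy term stands +2.2 kcal/mol of zero-point energy and thermal enthalpy. Over all 30,148 computed steps in which two molecules become one, whatever their class, none larger than 28 non-hydrogen atoms, the corrections centre on a median of +18.1 kcal/mol, with four in five between +16.0 kcal/mol and +19.8 kcal/mol; where no class is known, the rule by the count of molecules serves: add 18.1 kcal/mol to the electronic reaction energy and keep a margin of 2.1 kcal/mol. That count is mostly of cycloadditions, though, and a whole class of any kind can lie outside its margin, often at about 15 kcal/mol. The 75 steps counted for this class have their median correction at +17.4 kcal/mol, and four in five of the corrections lie between +16.2 kcal/mol and +18.4 kcal/mol; this step's own correction lies over that range. With the class known, add 17.4 kcal/mol to a further step's electronic reaction energy to get the one in free energy, with a margin of 1.2 kcal/mol, the greatest distance from the median inside that range; at least four in five of the counted steps lie within it; the margins told here describe the correction's spread, not the reaction energy's accuracy. The rule by the count of molecules, worked on this step, gives -18.7 kcal/mol where the calculation has -17.8 kcal/mol: 0.9 kcal/mol apart, inside that rule's margin of 2.1 kcal/mol. By the class's median, -36.8 kcal/mol plus 17.4 kcal/mol, the estimate for this step is -19.4 kcal/mol: a gap of 1.6 kcal/mol to the computed -17.8 kcal/mol, outside the class's margin of 1.2 kcal/mol; on this step the rule by the count of molecules is the closer of the two. On the same geometries the more reliable ωB97M-V/def2-TZVP gives this step an electronic reaction energy of -44.5 kcal/mol.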